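Begin with the drawn structures, and read them with me: `O=C1Nc2ccccc2/C1=C\C(=O)c1cccc(NC(=O)[CH:2]=[CH2:6])c1.C1CCC([C:7]#[N+:1][O-:9])CC1>>O=C1Nc2ccccc2/C1=C\C(=O)c1cccc(NC(=O)[C@@H:2]2[CH2:6][C:7](C3CCCCC3)=[N:1][O:9]2)c1`. What do you have on the left? The substrate carries a benzene ring with an amide nitrogen on it, and the acyl group of that amide ends in a terminal alkene, C2 bonded to C6. Its partner is the cyclohexyl nitrile oxide, with the chain C7, N1, O9 and the cyclohexyl ring on C7. What changes on the right? You can read that off too. C6-C7 forms and C2-O9 forms. C6-C2 falls to a single bond. C7-N1 is drawn triple on the left and double on the right. The product carries a new five-membered ring. The far end of the substrate, with its ketone and its ring-bound double bond, is drawn the same on both sides.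

The reaction is a cycloaddition of a nitrile oxide to a terminal alkene.

Now put yourself in the place of somebody with no numbers. The forecaster was given the structures, the changing bonds, the method and what was asked, and no number. The forecaster pictured both new bonds forming in one transition state. Which contact should be the shorter there? The forecaster reasoned that C6 would be the more open carbon and that C7 would have to bend away from linearity early, so C6-C7 should be the shorter contact. The forecaster expected C2-O9 to be the longer contact; it reasoned that C2 would be the more encumbered carbon and that the attached carbonyl would make it a poorer partner for the electronegative oxygen. It expected a moderate gap between them, since the amide carbonyl would be only a weak acceptor. And the barrier? The forecaster reasoned that small nitrile oxides with simple alkenes would set the scale. The forecaster argued that better orbital matching with the acrylamide should bring the barrier below that scale, and that attraction between the two partners should help further.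

So what does the calculation give? Take the energy first. The energies and coordinates rest on OrbMol v2, a neural network potential. The potential approximates ωB97M-V with def2-TZVPD. Geometries and energies both include a correction from a small network trained on like steps at the potential's target DFT level. Barriers count from the separate molecules, in gas-phase electronic energy. How high is the step? The step has an activation barrier of 7.5 kcal/mol. The blind forecast of 11.0 kcal/mol for the barrier was 3.5 kcal/mol too high. And the two sides of the step? Across them you find a reaction energy of -53.2 kcal/mol between the separated, relaxed molecules of the two sides. The path was followed from a single initial conformer.

Now look inside the transition state. How far have the bonds changed there? Wiberg bond orders and charges stem from GFN2-xTB. The two new bonds appear as C6-C7 with a bond order of 0.30 in the transition state and C2-O9 with a bond order of 0.18. Beside them you find C6-C2 with a bond order of 1.63, C7-N1 with a bond order of 2.09 and N1-O9 with a bond order of 1.36. For scale, the product has C6-C7 of length 1.51 Å at the end of the path and C2-O9 measuring 1.43 Å at the product end.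

What are the contacts at the saddle point? One of them is C6-C7 measuring 2.10 Å at the transition state. The forecast of 2.21 Å for C6-C7 came out 0.11 Å too long. The other is C2-O9 measuring 2.31 Å at the saddle point. The forecast of 2.42 Å for C2-O9 lay 0.11 Å too long. The drawing leaves out a hydrogen bond from a hydrogen on nitrogen to O9, present at the start and at the end.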